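`Br/[CH:6]=[CH:9]/[CH:1]=[CH2:7].CCC(=O)/[CH:3]=[CH:4]\C`

The bonds of this step change within a ring of six atoms, C7, C1, C9, C6, C4 and C3, in the reaction `Br/[CH:6]=[CH:9]/[CH:1]=[CH2:7].CCC(=O)/[CH:3]=[CH:4]\C>>CCC(=O)[C@@H:3]1[CH2:7][CH:1]=[CH:9][C@H:6](Br)[C@@H:4]1C`. As drawn, from left to right, this step is a Diels-Alder reaction. Partner A is `[CH2:7]=[CH:1]/[CH:9]=[CH:6]/Br`, which bears C1, C6, C7 and C9, and partner B is `C/[CH:4]=[CH:3]\C(=O)CC`, which bears C3 and C4. Going round the ring, two bonds form: C7-C3 and C6-C4. In partner A, C7-C1 and C9-C6 drop to single bonds and C1-C9 rises to a double bond; in partner B, C3-C4 drops to a single bond. Bromine stands on C6, and C7 is a methylene end. In partner B, the propanoyl group stands on C3 and a methyl group on C4. The new bond C7-C3 therefore joins the methylene end to the carbon with the propanoyl group, and the new bond C6-C4 joins the carbon with bromine to the carbon with the methyl group. Do the two new bonds arise in one stage, and how far has each come at the transition state? The path runs in one stage. The optimised transition state is endo, with the propanoyl group as reference group, and has the carbonyl of that group s-cis to the reacting double bond C3-C4. In this structure, C7-C3 at the transition state, 2.31 Å, is longer than C6-C4, 2.19 Å. Bond orders are Wiberg bond orders in the IAO basis and charges are IAO charges, at B3LYP-D3(BJ)/def2-SVP. The bond order of C6-C4 at the transition state, 0.38, is larger than that of C7-C3, 0.31. C7-C3 has covered 32% of the way to its product bond order at the transition state, and C6-C4 has covered 38% of the way to its product bond order. The structure has a synchronicity of 0.90 at the transition state. What of the bonds drawn double in the reactants? The calculation has C7-C1 with a bond order of 1.52 at the transition state, C9-C6 with a bond order of 1.45 and C3-C4 with a bond order of 1.43. The bond drawn single in partner A shows C1-C9 with a bond order of 1.38. This is an early transition state. Which partner gives electrons? The gap from the HOMO of partner A to the LUMO of partner B at B3LYP-D3(BJ)/def2-SVP, 5.0 eV, is smaller than the gap from the HOMO of partner B to the LUMO of partner A at B3LYP-D3(BJ)/def2-SVP, 5.3 eV. Partner A has given up 0.04 e of charge at the transition state, and partner B has taken up 0.04 e of charge at the transition state. How high is the climb to this point, and where does the step end? Unless something else is named, an energy here is an electronic energy at ωB97M-V/def2-TZVP on geometries from B3LYP-D3(BJ)/def2-SVP in the gas phase and a barrier is counted from the separated molecules. The calculation gives an 18.7 kcal/mol barrier at ωB97M-V/def2-TZVP//B3LYP-D3(BJ)/def2-SVP in the gas phase, in electronic energy, above the separated molecules. The step ends with a -46.7 kcal/mol reaction energy at ωB97M-V/def2-TZVP//B3LYP-D3(BJ)/def2-SVP in the gas phase, in electronic energy, between the separate, relaxed molecules of the two sides.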